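Two bonds have to be made in `CC/[N+:7]([O-:5])=[CH:6]/c1ccccc1.CO[C:3]#[CH:9]>>CC[N:7]1[O:5][C:3](OC)=[CH:9][C@H:6]1c1ccccc1`: C6-C9 and O5-C3. No pair of atoms comes apart in the drawing: C6-N7 drops to a single bond, and C9-C3 goes from a triple to a double bond. N7 keeps its ethyl group and stays bonded to O5, C6 keeps its phenyl ring, C3 keeps its methoxy group, and C9 keeps its hydrogen. The new ring holds N7, O5, C3, C9 and C6, five atoms in all. The step drawn here, read from left to right, is a 1,3-dipolar cycloaddition of a nitrone to an alkyne. How high is the barrier of this step? Which kind of energy stands behind a quoted number, and from which starting point is that number counted?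

The setting, unless another is named: electronic energy, ωB97M-V/def2-TZVP//B3LYP-D3(BJ)/def2-SVP, the gas phase, with a barrier measured from the separated molecules. The calculation assigns the saddle point a 15.1 kcal/mol barrier at ωB97M-V/def2-TZVP//B3LYP-D3(BJ)/def2-SVP in the gas phase, in electronic energy, above the separated molecules. The first term to bring in is the zero-point energy of the vibrations. With it, the step has a 15.9 kcal/mol barrier at ωB97M-V/def2-TZVP//B3LYP-D3(BJ)/def2-SVP in the gas phase, in electronic energy with zero-point energy, above the separated molecules. At B3LYP-D3(BJ)/def2-SVP in the gas phase, electronic energy with zero-point energy in place of electronic energy moves the barrier, counted from the separated molecules, by 0.8 kcal/mol: the two values count as about the same. The enthalpy of activation is the enthalpy difference between the transition state and the starting point, which counts the thermal energy of the molecules and the pressure-volume term beside the electronic and zero-point energies. For this quantity the step has a 15.4 kcal/mol barrier at ωB97M-V/def2-TZVP//B3LYP-D3(BJ)/def2-SVP in the gas phase, in enthalpy, above the separated molecules. At B3LYP-D3(BJ)/def2-SVP in the gas phase, enthalpy in place of electronic energy moves the barrier, counted from the separated molecules, by 0.3 kcal/mol: the two values count as about the same.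

Free energy comes next, with every vibration treated as harmonic. The saddle point now carries a 28.7 kcal/mol barrier at ωB97M-V/def2-TZVP//B3LYP-D3(BJ)/def2-SVP in the gas phase, in free energy (harmonic, 1 atm), above the separated molecules. At B3LYP-D3(BJ)/def2-SVP in the gas phase, free energy (harmonic, 1 atm) in place of electronic energy raises the barrier, counted from the separated molecules, by 13.6 kcal/mol. What does the treatment of the low modes change? That treatment leads to a 29.3 kcal/mol barrier at ωB97M-V/def2-TZVP//B3LYP-D3(BJ)/def2-SVP in the gas phase, in free energy (low modes after Grimme, 1 atm), above the separated molecules. And the standard state? With the molar standard state, the harmonic treatment leads to a 26.8 kcal/mol barrier at ωB97M-V/def2-TZVP//B3LYP-D3(BJ)/def2-SVP in the gas phase, in free energy (harmonic, 1 M), above the separated molecules. The low modes after Grimme, on that standard state, lead to a 27.4 kcal/mol barrier at ωB97M-V/def2-TZVP//B3LYP-D3(BJ)/def2-SVP in the gas phase, in free energy (low modes after Grimme, 1 M), above the separated molecules.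

Every barrier so far starts from the separated molecules. The two partners also form a complex, the minimum at the reactant end of the path, and a count can start there. From that minimum the step has a 22.3 kcal/mol barrier at ωB97M-V/def2-TZVP//B3LYP-D3(BJ)/def2-SVP in the gas phase, in electronic energy, above the complex of the two partners. The same starting point in free energy gives a 24.7 kcal/mol barrier at ωB97M-V/def2-TZVP//B3LYP-D3(BJ)/def2-SVP in the gas phase, in free energy (harmonic, 1 M), above the complex of the two partners. How far apart do the two zeros lie? Counted from the complex of the two partners the barrier in electronic energy at B3LYP-D3(BJ)/def2-SVP in the gas phase is 9.6 kcal/mol higher than counted from the separated molecules. The depth of the complex is no sharp number here: in a double-zeta basis close partners borrow each other's basis functions, and that lowers both the complex and the transition state by a few kcal/mol against the separated molecules.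

Where does the step lead? The step has a -41.0 kcal/mol reaction energy at B3LYP-D3(BJ)/def2-SVP in the gas phase, in electronic energy, between the minima at the two ends of the path. It also has a -47.3 kcal/mol reaction energy at ωB97M-V/def2-TZVP//B3LYP-D3(BJ)/def2-SVP in the gas phase, in electronic energy, between the minima at the two ends of the path.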